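`ClC(COC(=O)c1ccs[c:3]1[NH:1][C:6](=[O:4])[C@@H:2]1CCCN1)(Cl)Cl`

The thiophene ring, the trichloroethyl ester on the ring carbon beside C3, and the pyrrolidine ring all keep their bonds on both sides of this step, in `ClC(COC(=O)c1ccs[c:3]1[NH:1][C:6](=[O:4])[C@@H:2]1CCCN1)(Cl)Cl`. The moving part is C6-N1, the link between the amide carbonyl carbon and the nitrogen that carries H1. No bond forms or breaks: this is a rotation around the bond from carbon to nitrogen of an N-aryl amide. C3 is the thiophene carbon bonded to N1, between the ring sulfur and the carbon bearing the ester, and C2 is the pyrrolidine carbon bonded to C6. A neural network potential named OrbMol v2 gave the coordinates and energies.

Working from the drawing alone, the forecaster read the start as the usual amide form, with C3 on the side of O4 and H1 pointing towards C2, and credited it with a contact between O4 and the ring sulfur, a ring lying in the amide plane, and H1 reaching both the ester carbonyl and the pyrrolidine nitrogen. The end, the forecaster reasoned, turned the thienyl group towards the bulky C2 centre, lost the sulfur-oxygen contact and the pyrrolidine link to H1, and probably twisted the ring, while the ester hydrogen bond to H1 largely survived. The forecaster therefore placed the end above the start, by a little more than for a simple anilide. The barrier was traced to breaking the overlap of the N1 lone pair with the carbonyl, with a plain secondary amide as the point of departure. The electron-poor thiophene and its conjugated ester, the forecaster argued, already drew on that lone pair, weakening the amide resonance at the start and stabilising the twisted saddle, which brought the barrier down, while the lost sulfur-oxygen contact pushed it back up a little. At the saddle, the forecaster had C6-N1 losing its partial double-bond character and stretching.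

Numbers mean gas-phase electronic energy, measured from the first minimum. The turn costs a barrier of 16.1 kcal/mol. The path started from a single starting conformer. The guess of 16.5 kcal/mol for the barrier was 0.4 kcal/mol too high. Counted from the start, the final form is 4.7 kcal/mol higher. The guess for end minus start, 5.5 kcal/mol, lay 0.8 kcal/mol too high. The second minimum then faces a return barrier of 11.4 kcal/mol.

The geometry follows the same path, beginning with the atoms on either end of the axis. C3 and H1 trade places: C3 is on the side of O4 in the first minimum, H1 in the second minimum. A pair of dihedral angles tracks the turn. In the first minimum the dihedral angle O4-C6-N1-H1 is about 175°, at the saddle point 67°, in the second minimum about -10°. The dihedral angle O4-C6-N1-C3 goes from about 0° in the first minimum to -66° at the saddle and to about -175° in the second minimum. At the saddle point C3 and H1 straddle the carbonyl plane and lean toward O4.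

The bond itself comes next. C6-N1 moves from 1.37 Å in the first minimum to 1.46 Å in the transition state and to 1.38 Å in the second minimum. On the axis at the saddle point the forecaster named 1.43 Å, which is 0.03 Å too short. In the first minimum the total of the bond angles around N1 is 360°, at the transition state about 345°, in the second minimum 359°. On the carbon end of the axis, the neighbouring bonds complete the picture. At the transition state C6-O4 is 1.20 Å; it is 1.21 Å in the first minimum and 1.21 Å in the second minimum. In the first minimum C6-C2 is 1.51 Å, at the saddle point 1.50 Å, in the second minimum 1.52 Å.

The motion also reaches beyond the axis. The group joined through C3-N1 turns as well. C6-C2 turns as well on the way. Just one of the two ways over the top was computed. All of these values come from the same computed surface. The potential approximates ωB97M-V in def2-TZVPD.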